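Note to self, the step to remember: `COC[C:3]1=[CH:2][CH2:4][N:7]=[N:9][C@H:8]1C>>COC/[C:3]([CH:2]=[CH2:4])=[CH:8]/C.[N:7]#[N:9]`. Seeing these structures, the forecaster judged that a triple-bonded dinitrogen and a conjugated diene coming out of a cyclic azo compound should make a very large driving force. It reasoned that the step should be strongly exothermic. The forecaster concluded that the transition state should come early, and that both breaking bonds should be stretched only moderately beyond their reactant lengths.

Now the ring as drawn. It is six-membered. C3 and C2 share its carbon-carbon double bond, N7 and N9 share its nitrogen-nitrogen double bond, and single bonds tie N7 to C4 and N9 to C8. C8 carries a methyl group and C4 is an unsubstituted methylene, so the two ends of the ring are unequal. The forecaster argued that any developing radical or allylic character should be better supported at C8. The forecaster expected C8-N9 to run ahead of C4-N7, and expected it to be the more stretched of the two. On the height of the climb, the forecaster reasoned that cyclic azo compounds of this type should lose dinitrogen easily. It thought the strength of the forming nitrogen triple bond should help here too.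

As drawn, from left to right, this step is a retro-Diels-Alder loss of dinitrogen from a 3,6-dihydropyridazine to a diene.

The drawing fixes what has to change. C4-N7 and C8-N9 break, C4-C2 and C3-C8 rise to double bonds, C2-C3 drops to a single bond, and N9-N7 rises to a triple bond. What leaves the ring is the diene `C=C/C(=C\C)COC` along with `N#N`.

Over to the calculation, beginning with the convention for its energies: barriers are counted from the minimum at the reactant end of the path; unless something else is named they are given in electronic energy, in the gas phase, at PBE0-D3(BJ)/def2-SVP//B3LYP-D3(BJ)/def2-SVP. The shape of the route comes ahead of any height. The path runs in one stage, with a single imaginary frequency of 519i cm-1.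

How far apart in energy do the two ends lie? The calculation arrives at a reaction energy in electronic energy between the minima at the two ends of the path at PBE0-D3(BJ)/def2-SVP//B3LYP-D3(BJ)/def2-SVP in the gas phase that comes to -22.1 kcal/mol.

And how high is the climb that expels dinitrogen? The computed route has a barrier in electronic energy above the minimum at the reactant end of the path at PBE0-D3(BJ)/def2-SVP//B3LYP-D3(BJ)/def2-SVP in the gas phase that comes to 17.3 kcal/mol. The blind forecast of 26.0 kcal/mol for the barrier in electronic energy above the minimum at the reactant end of the path at PBE0-D3(BJ)/def2-SVP//B3LYP-D3(BJ)/def2-SVP in the gas phase was 8.7 kcal/mol too high.

Next the two carbon-nitrogen bonds, one at a time. At the methylene end, the optimised structures have a C4-N7 distance of 1.50 Å at the reactant end of the path and then a C4-N7 distance of 1.91 Å at the transition state. The forecast of 2.00 Å for C4-N7 was 0.09 Å too long, which counts as a hit.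

At the end with the methyl group, the same pair of structures has a C8-N9 distance of 1.50 Å at the reactant end of the path and then a C8-N9 distance of 1.82 Å at the transition state. The forecast of 2.12 Å for C8-N9 was 0.30 Å too long.

Set side by side, C4-N7 at the transition state, 1.91 Å, is longer than C8-N9, 1.82 Å. The blind forecast that C8-N9 would be the more stretched of the two does not hold. The motion over the top is worth writing down as well: C4-N7 makes up 56% of the stretching of the two breaking bonds in the imaginary mode, and C8-N9 makes up 44% of the stretching of the two breaking bonds in the imaginary mode.

For the electrons, one convention to keep in mind: the bond orders are of Wiberg's kind, in the IAO basis and the charges are IAO charges, at B3LYP-D3(BJ)/def2-SVP.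

Charges next, with each atom's two values side by side. The methylene carbon C4 has -0.19 e on C4 at the reactant end of the path and -0.23 e on C4 at the transition state. Its partner C8 has -0.04 e on C8 at the reactant end of the path and -0.05 e on C8 at the transition state. Of the nitrogens, N7 has -0.10 e on N7 at the reactant end of the path and -0.07 e on N7 at the transition state, and N9 has -0.10 e on N9 at the reactant end of the path and -0.07 e on N9 at the transition state.

Now the bonds themselves. The two links to nitrogen stand at a C4-N7 bond order of 0.54 and a C8-N9 bond order of 0.58. The carbon frame shows a C4-C2 bond order of 1.32, a C3-C8 bond order of 1.22 and a C2-C3 bond order of 1.54. The nitrogen pair shows an N9-N7 bond order of 2.38.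

How far has each breaking bond come? C4-N7 has covered 44% of the way to its product bond order, and C8-N9 has covered 39% of the way to its product bond order. On average the two breaking bonds stand at 42% of their change in bond order, with a synchronicity of 0.94 at the transition state.

The blind forecast that the transition state would be early does not hold: this is a central transition state. On the same geometries the more reliable ωB97M-V/def2-TZVP gives this step a reaction energy of -33.9 kcal/mol.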